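Trust nothing yet; begin with what is drawn. At the reactant end of the path stand two molecules, and no bond joins them. The reaction as drawn is `Fc1ccc([N:7]=[N+:6]=[N-:2])cc1.CCC[C:8]#[N:5]>>CCC[c:8]1[n:7](-c2ccc(F)cc2)[n:6][n:2][n:5]1`.

The first partner, the organic azide `Fc1ccc([N:7]=[N+:6]=[N-:2])cc1`, carries a chain of three nitrogens on a benzene ring that also bears a fluorine. N7 sits on the ring, N6 in the middle holds the formal positive charge, and N2 at the outer end holds the formal negative charge. At this end the drawing has N7-N6 and N6-N2 as double bonds. The second partner, `CCC[C:8]#[N:5]`, has a propyl chain on C8, and C8-N5 is drawn as a triple bond.

The product `CCC[c:8]1[n:7](-c2ccc(F)cc2)[n:6][n:2][n:5]1` holds a five-membered ring of four nitrogens and one carbon. Going round it one meets C8, N7, N6, N2 and N5; the benzene ring stays on N7 and the propyl chain stays on C8. Two bonds form, N7-C8 and N2-N5: each end of the nitrogen chain meets one end of the cyano group. The fluorine and the propyl chain are touched by neither of them. Distances and energies lie outside the drawing; for those the calculation has to speak.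

The step drawn here, read from left to right, is a 1,3-dipolar cycloaddition of an organic azide to a cyano group.

Here the level is B3LYP-D3(BJ)/def2-SVP in the gas phase, energies are told in electronic energy and a barrier is measured from the complex of the two partners, save where something else is named. By bond order is meant the Wiberg bond order in the IAO basis.

What distance separates N7 from C8, and N2 from N5, at a point on the climb, and what energy does that point carry? 26% of the way along the stretch of the path in which the bonds change, the electronic energy at B3LYP-D3(BJ)/def2-SVP in the gas phase lies 24.6 kcal/mol above the complex of the two partners; N7-C8 measures 2.15 Å (bond order 0.20), N2-N5 measures 2.20 Å (0.19).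

Where does the transition state lie? The transition state comes at 44% of the stretch of the path in which the bonds change. Is it early or late, when judged by the bond orders of the forming bonds? The two forming bonds have made 32% of their change in bond order at the transition state, on average: by that measure (under 40% early, over 60% late) it is early; where it lies on the way, in per cent of the stretch, is another measure. And how high does it stand? The calculation gives a 27.9 kcal/mol barrier in electronic energy above the complex of the two partners at B3LYP-D3(BJ)/def2-SVP in the gas phase, and beside it a 31.8 kcal/mol barrier in electronic energy above the complex of the two partners at ωB97M-V/def2-TZVP//B3LYP-D3(BJ)/def2-SVP in the gas phase. The path has a single stage.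

Beyond the transition state, what lengths and bond orders do N7-C8 and N2-N5 show? 74% of the way along the stretch of the path in which the bonds change, the electronic energy at B3LYP-D3(BJ)/def2-SVP in the gas phase lies 11.4 kcal/mol above the complex of the two partners; N7-C8 measures 1.60 Å (bond order 0.88), N2-N5 measures 1.71 Å (0.86). From the point at 74% of that stretch the energy has 32.3 kcal/mol yet to fall to the minimum at the product end of the path. The calculation gives a -20.9 kcal/mol reaction energy in electronic energy between the minima at the two ends of the path at B3LYP-D3(BJ)/def2-SVP in the gas phase.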